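`CCC[N+:3]([BH-:6](C)C)=[C:8](C)C>>CCC[N:3]([B:6](C)C)[CH:8](C)C`

`C[BH-:6](C)[N+:3](C(F)F)=[C:8](C)C>>C[B:6](C)[N:3](C(F)F)[CH:8](C)C`

As drawn, from left to right, either reaction is a hydride shift from boron to carbon in the Lewis adduct of a borane and an imine.

Both reactions share one core. In the propyl member and in the difluoromethyl member alike, boron B6 carries two methyl groups and the hydrogen H6 and is bonded to nitrogen N3, and N3 is joined by a double bond to C8, which bears two methyl groups. B6 has a formal negative charge and N3 a formal positive charge, and each molecule as a whole is neutral. In each reaction H6-C8 forms and B6-H6 breaks in the same step, and C8-N3 drops to a single bond. The one group that is changed stands on N3: a propyl group in the propyl member, and in the difluoromethyl member a difluoromethyl group, its carbon holding two fluorine atoms and one hydrogen. This group is bonded to none of B6, C8 and H6. N3, the atom that bears it, is next to both B6 and C8, and is itself one end of C8-N3. In each product C8 carries the former H6 and two methyl groups, B6 carries two methyl groups, and N3 is bonded to B6, C8 and the changed group; neither product has a formal charge.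

Each structure is optimised at B3LYP-D3(BJ)/def2-SVP, and the harmonic frequencies are computed on it at the same level; the numbers compared are barriers at B3LYP-D3(BJ)/def2-SVP in the gas phase; a barrier means, for both members, the height above the reactant at its lowest located minimum; gaps of 1.0 kcal/mol or less are left uncalled; the zero-point-corrected energy is the electronic energy plus the zero-point energy of the harmonic vibrations.

For the propyl member the barrier in electronic energy is 25.4 kcal/mol, for the difluoromethyl member it is 20.7 kcal/mol; the gap is 4.7 kcal/mol, and the lower barrier is the difluoromethyl member's.

The barriers in the zero-point-corrected energy are 23.9 kcal/mol for the propyl member and 19.5 kcal/mol for the difluoromethyl member: the difluoromethyl member has the lower barrier, by 4.4 kcal/mol.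

With the change of the kind of energy the propyl member's barrier moves by -1.5 kcal/mol and the difluoromethyl member's by -1.2 kcal/mol; taken as the difluoromethyl member's barrier less the propyl member's, the gap is -4.7 kcal/mol in electronic energy and -4.4 kcal/mol in the zero-point-corrected energy, a move of 0.3 kcal/mol.

Across 130 counted pairs of 95 reactions in this class, by size, the median move is 1.4 kcal/mol for a barrier and 0.2 kcal/mol for a gap, and eight gaps of ten move by 0.4 kcal/mol or less; of the 83 pairs whose gap is called in electronic energy, the order in the zero-point-corrected energy is the same in 80, the reverse in none and too close to call in 3; this pair is among those counted.

When a further pair of the class is taken up, take the gap in electronic energy as the estimate of the gap in the zero-point-corrected energy, usually to within 0.4 kcal/mol; a single barrier is another matter: its median move, 1.4 kcal/mol, is at least twice the gap's, 0.2 kcal/mol; none of these numbers says how accurate the harmonic treatment is.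

This pair's gap moves by 0.3 kcal/mol, within the allowance of 0.4 kcal/mol; the difluoromethyl member has the lower barrier in electronic energy and in the zero-point-corrected energy alike: the order holds.

How often such an estimate holds was counted on some computed cases of the class; for further cases it may hold less often.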